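`C/[CH:4]=[CH:1]/[CH:7]=[CH2:3].CC(=O)[C:6]#[C:9]C(F)(F)F`

Bonds to make: C3-C9 and C4-C6, in `C/[CH:4]=[CH:1]/[CH:7]=[CH2:3].CC(=O)[C:6]#[C:9]C(F)(F)F>>CC(=O)[C:6]1=[C:9](C(F)(F)F)[CH2:3][CH:7]=[CH:1][C@@H:4]1C`. As drawn, from left to right, this step is a Diels-Alder reaction with an alkyne as the dienophile. Turning an acyl group about its bond to the alkyne carbon can give more than one saddle point, and only one of them is given here, so its barrier is not shown to be the lowest; in a check of twelve reactions of ester and ketone alkynes (b3lyp-d3bj with def2-svp, three starts each, one group turned) two or three were found, the next about as high as the lowest on ten.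

The diene `[CH2:3]=[CH:7]/[CH:1]=[CH:4]/C` is a chain of five carbons, drawn trans about C1-C4. C3 is its methylene end and carries no substituent; C7 and C1 each bear one hydrogen; C4 bears one hydrogen and the methyl group. The alkyne `CC(=O)[C:6]#[C:9]C(F)(F)F` has C6 and C9 joined by the triple bond, with the acetyl group on C6 and the trifluoromethyl group on C9. The pairing as drawn joins the methylene end C3 to C9, the carbon with the trifluoromethyl group, and C4, the carbon with the methyl group, to C6, the carbon with the acetyl group. No pair of atoms comes apart. Within the diene, C3-C7 drops to a single bond, C1-C4 drops to a single bond and C7-C1 rises to a double bond. C9-C6, triple in the alkyne, is a double bond in the product. New in `CC(=O)[C:6]1=[C:9](C(F)(F)F)[CH2:3][CH:7]=[CH:1][C@@H:4]1C` is a ring of six atoms, in which C3 is a methylene group and C4 a stereocentre.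

The two barriers are taken from the separated molecules; one level serves throughout, B3LYP-D3(BJ)/def2-SVP in the gas phase, for geometries and harmonic frequencies too; in this class two molecules meet at the saddle point. To the electronic barrier is added the change in zero-point energy, the energy that a molecule's vibrations keep even at absolute zero. On this step a correction of +1.5 kcal/mol links the electronic barrier, 4.0 kcal/mol, to the barrier with zero-point energy, 5.5 kcal/mol. Counted over 377 of the class's steps, the correction has a median of +1.1 kcal/mol; the middle four fifths reach from +0.8 kcal/mol to +1.5 kcal/mol; the step told here lies at the upper end of that range. On a further step of the class add 1.1 kcal/mol to the electronic barrier and keep a margin of 0.4 kcal/mol: that held in at least four of five counted steps. Checked on this step itself: 5.1 kcal/mol from the rule, 5.5 kcal/mol from the calculation, a distance of 0.4 kcal/mol, inside the margin. This step's electronic barrier is better taken from ωB97M-V/def2-TZVP, which on the same geometries gives 11.4 kcal/mol.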